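Groups on the reacting atoms, straight off the drawing of `O[C@H]1C[C@H:7]1[C:8]#[N:4]>>O[C@H]1C[C@H:7]1[N+:4]#[C-:8]`: C7 holds one hydrogen and the cyano group, and it is a member of a three-membered carbon ring.

The bonds that change in this step: a carbon-nitrogen bond forms and a carbon-carbon bond breaks; the members of its class, steps that start from one molecule, drawn from two public data sets and recomputed here, share this pattern. For the class it counts which bonds change and which of them share an atom, nothing else in the molecule; no member has more than 10 non-hydrogen atoms.

The reactant `[N:4]#[C:8][C@@H:7]1C[C@@H]1O` is a cyclopropane with a second substituent, a hydroxyl group, on a ring carbon neighbouring C7. That carbon also holds one hydrogen, and the third ring atom is an unsubstituted methylene carbon. Inside the cyano group, C8 is the atom bonded to C7, and N4 is the terminal atom, tied to C8 by a triple bond and to nothing else. Neither C8 nor N4 carries a formal charge as drawn. C7 is the atom common to both changing bonds, and C8 and N4 are the two ends of one group: C7-C8 breaks and C7-N4 forms in the same step. The product `[C-:8]#[N+:4][C@@H:7]1C[C@@H]1O` is an isocyanide: C7 now bears the isocyano group through the new bond to N4, N4 has a formal positive charge, and C8, now terminal, has a formal negative charge.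

Barriers from the minimum at the reactant end of the path, in electronic energy, in the gas phase, on geometries optimised at B3LYP-D3(BJ)/def2-SVP. -0.5 kcal/mol: by so much this step's barrier moves from B3LYP/def2-SVP, 64.9 kcal/mol, to B3LYP-D3(BJ)/def2-SVP, 64.4 kcal/mol. Over 297 steps of the class, computed alike, that change has a median of -0.3 kcal/mol; its middle eight tenths run from -1.0 kcal/mol to +0.4 kcal/mol: this step lies inside that span. In the median the class hardly moves, by -0.3 kcal/mol: what matters is the allowance; what carries over to a next step computed alike is the barrier at B3LYP/def2-SVP plus the class's median, with an allowance of 0.7 kcal/mol, as an estimate of the barrier at B3LYP-D3(BJ)/def2-SVP: in the class itself that held for eight of ten or more of the steps. If nothing is added, this step's barrier at B3LYP/def2-SVP is 0.5 kcal/mol off the one at B3LYP-D3(BJ)/def2-SVP; the sum with the median, 64.6 kcal/mol, is 0.2 kcal/mol off, within the allowance. This step is one of the 297 steps counted.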